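I start with the drawing: `CC[N:9]=[N+:3]=[N-:1].CCCC[C:5]#[CH:2]>>CCCC[c:5]1[n:9](CC)[n:3][n:1][cH:2]1`. N9 carries the ethyl group. N1 is the bare end of the nitrogen chain, and N3 sits in its middle. C5 carries the butyl chain. C2 carries one hydrogen. The step drawn here, read from left to right, is a 1,3-dipolar cycloaddition of an azide to an alkyne.

Two bonds form: N9-C5 and N1-C2. So the ethyl nitrogen gets joined to the butyl carbon, and the two groups become neighbours on a ring of five atoms. That ring holds N9, N3, N1, C2 and C5.

What should all this cost? The forecaster reasoned that both partners would be rather unpolarized, with alkyl groups alone on them. The forecaster thought distortion would pay for the climb as the linear azide and the linear alkyne bent toward the ring. It argued that the contact between butyl and ethyl should add slightly to the barrier. The forecaster expected a strongly favourable reaction from two new sigma bonds and the new ring at the expense of two pi interactions. It judged that the adjacent alkyl groups should give a little of that back.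

I fix my terms now. Here the level is ωB97M-V/def2-TZVP//B3LYP-D3(BJ)/def2-SVP in the gas phase, energies are told in electronic energy and a barrier is measured from the separated molecules, save where something else is named. The calculation puts the saddle point at a barrier of 19.8 kcal/mol in electronic energy above the separated molecules at ωB97M-V/def2-TZVP//B3LYP-D3(BJ)/def2-SVP in the gas phase. Concerning the height of the saddle point, the blind forecast of 25.0 kcal/mol for the barrier in electronic energy above the separated molecules at ωB97M-V/def2-TZVP//B3LYP-D3(BJ)/def2-SVP in the gas phase lies 5.2 kcal/mol over the calculated value.

But where do I count from? The two partners can sit together in a complex. The same saddle point also carries a barrier of 23.0 kcal/mol in electronic energy above the complex of the two partners at ωB97M-V/def2-TZVP//B3LYP-D3(BJ)/def2-SVP in the gas phase. Now the gap between the two zeros, taken on the geometry's own method. Counted from the complex of the two partners the barrier in electronic energy at B3LYP-D3(BJ)/def2-SVP in the gas phase is 4.4 kcal/mol higher than counted from the separated molecules. One caution: in a basis of this size each partner borrows the other's basis functions once the two are close, which lowers the complex and the transition state by a few kcal/mol against the separated molecules (basis-set superposition).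

I move on to the method now. The structures stay put. Keeping the structures of the saddle point and of the minima on both sides as B3LYP-D3(BJ)/def2-SVP gave them, the barrier in electronic energy above the separated molecules in the gas phase is 14.3 kcal/mol at B3LYP-D3(BJ)/def2-SVP, 20.0 kcal/mol at M06-2X/6-311+G(d,p), 18.0 kcal/mol at ωB97X-D/def2-SVP, 21.7 kcal/mol at ωB97X-D/def2-TZVP and 19.8 kcal/mol at ωB97M-V/def2-TZVP. I take the shifts one at a time. Going from B3LYP-D3(BJ)/def2-SVP to ωB97X-D/def2-SVP//B3LYP-D3(BJ)/def2-SVP, in electronic energy in the gas phase, raises the barrier, counted from the separated molecules, by 3.7 kcal/mol. Next, going from B3LYP-D3(BJ)/def2-SVP to ωB97X-D/def2-TZVP//B3LYP-D3(BJ)/def2-SVP, in electronic energy in the gas phase, raises the barrier, counted from the separated molecules, by 7.4 kcal/mol. Then, going from B3LYP-D3(BJ)/def2-SVP to M06-2X/6-311+G(d,p)//B3LYP-D3(BJ)/def2-SVP, in electronic energy in the gas phase, raises the barrier, counted from the separated molecules, by 5.7 kcal/mol.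

Now the far end of the path. The step shows a reaction energy that comes to -71.6 kcal/mol in electronic energy between the minima at the two ends of the path at ωB97M-V/def2-TZVP//B3LYP-D3(BJ)/def2-SVP in the gas phase. The step has a reaction energy that comes to -70.3 kcal/mol in electronic energy between the minima at the two ends of the path at B3LYP-D3(BJ)/def2-SVP in the gas phase. The step reaches a reaction energy that comes to -75.0 kcal/mol in electronic energy between the separate, relaxed molecules of the two sides at ωB97M-V/def2-TZVP//B3LYP-D3(BJ)/def2-SVP in the gas phase. The blind forecast of -57.0 kcal/mol for the reaction energy in electronic energy between the separate, relaxed molecules of the two sides at ωB97M-V/def2-TZVP//B3LYP-D3(BJ)/def2-SVP in the gas phase lies 18.0 kcal/mol over the calculated value.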